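I start from the bonds that `C1C[N+:8]([O-:9])=[CH:3]C1.C[C:2]#[C:5]c1ccoc1>>C[C:2]1=[C:5](c2ccoc2)[C@H:3]2CCC[N:8]2[O:9]1` has to make. C3-C5 forms. O9-C2 forms. C3-N8 drops to a single bond. C5-C2 is drawn triple on the left and double on the right. The left partner is a five-membered ring that holds N8, with a formal plus on N8 and a formal minus on O9. C3 is the ring carbon double-bonded to N8. In the right partner, C2 carries the methyl group and C5 carries the furan ring. So C3 joins C5, and O9 joins C2. The step drawn here, read from left to right, is a 1,3-dipolar cycloaddition of a nitrone to an alkyne.

I commit to that connectivity and look at the saddle point. There the reacting atoms form a ring of five atoms. The saddle point and the minima on both sides were optimised at B3LYP-D3(BJ)/def2-SVP. Every other level is a single point on those structures. Two questions are open. What does a change of level do to the barrier of this step? How high is the barrier at each level?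

I fix my terms now: unless something else is named, an energy here is an electronic energy at B3LYP-D3(BJ)/def2-SVP in the gas phase and a barrier is counted from the separated molecules. I begin with the basis set and keep the functional. In the calculation, set against B3LYP-D3(BJ)/def2-SVP, B3LYP-D3(BJ)/6-31G(d)//B3LYP-D3(BJ)/def2-SVP moves the barrier, counted from the separated molecules, by 0.4 kcal/mol: the two values count as about the same; both barriers are in electronic energy in the gas phase. Next I return to the basis set of the geometry's level and swap the functional. Here the calculation has it that set against B3LYP-D3(BJ)/def2-SVP, PBE0-D3(BJ)/def2-SVP//B3LYP-D3(BJ)/def2-SVP lowers the barrier, counted from the separated molecules, by 1.4 kcal/mol; both barriers are in electronic energy in the gas phase.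

Now I want the barriers themselves, in the same order. In the calculation, level after level on the same structures (the saddle point and the minima on both sides, from B3LYP-D3(BJ)/def2-SVP), the barrier in electronic energy above the separated molecules in the gas phase reads 9.3 kcal/mol at B3LYP-D3(BJ)/def2-SVP, 8.9 kcal/mol at B3LYP-D3(BJ)/6-31G(d) and 7.9 kcal/mol at PBE0-D3(BJ)/def2-SVP.

One question remains: what separates the two ends of the path? I begin with the geometry's own level, which gives a reaction energy of -49.1 kcal/mol between the separate, relaxed molecules of the two sides, in electronic energy at B3LYP-D3(BJ)/def2-SVP in the gas phase. The basis-set swap brings me to a reaction energy of -50.9 kcal/mol between the separate, relaxed molecules of the two sides, in electronic energy at B3LYP-D3(BJ)/6-31G(d)//B3LYP-D3(BJ)/def2-SVP in the gas phase. The functional swap leaves me with a reaction energy of -55.7 kcal/mol between the separate, relaxed molecules of the two sides, in electronic energy at PBE0-D3(BJ)/def2-SVP//B3LYP-D3(BJ)/def2-SVP in the gas phase.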